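Let me fix what stays the same. Both reactants carry a four-membered ring with one oxygen in it and two methyl groups on one ring carbon. Both reactions open that ring in one drawn step. I write them out. The acetoxy member is `CC(=O)O[C:2]1=[CH:8][O:9][C:7]1(C)C>>CC(=O)O[C:2]([CH:8]=[O:9])=[C:7](C)C`. The propanoyl member is `CCC(=O)[C:2]1=[CH:8][O:9][C:7]1(C)C>>CCC(=O)[C:2]([CH:8]=[O:9])=[C:7](C)C`.

Now I read the drawings. In each, O9-C7 breaks. O9 stays on C8, and O9-C8 rises to a double bond. C2-C7 rises to a double bond. C8-C2 drops to a single bond. Each product has an aldehyde group on C2 and two methyl groups on C7.

Next, the change. The varied group stands on C2. That atom is a ring member, and it is bonded directly to C7, the carbon that loses O9. The acetoxy group joins C2 through an oxygen. The propanoyl group joins C2 through its carbonyl carbon. The change sits right next to the breaking bond.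

That gives me my questions. What does this swap do to the barrier? How far has the breaking bond come in each transition state? Where does each step end?

I settle the terms for the energies. Read every energy as electronic energy at ωB97M-V/def2-TZVP on geometries from B3LYP-D3(BJ)/def2-SVP in the gas phase unless the sentence names something else, and every barrier as measured from the reactant at its lowest located minimum.

The barrier comes now. Going from the propanoyl member to the acetoxy member raises the barrier in electronic energy above the reactant at its lowest located minimum at ωB97M-V/def2-TZVP//B3LYP-D3(BJ)/def2-SVP in the gas phase by 3.6 kcal/mol, from 23.5 kcal/mol to 27.1 kcal/mol.

Now I look inside the two transition states. By bond order is meant the Wiberg bond order in the IAO basis, at B3LYP-D3(BJ)/def2-SVP.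

The bond to ask about is the one that breaks, O9-C7. How much of its change has it made? The share of its change in bond order that O9-C7 has made at the transition state of the acetoxy member, 56%, is smaller than that at the transition state of the propanoyl member, 63%.

How long is that bond there? O9-C7 at the transition state of the acetoxy member, 2.09 Å, is shorter than that bond at the transition state of the propanoyl member, 2.13 Å.

Where does each transition state stand on its path? The transition state of the acetoxy member is central, and the transition state of the propanoyl member is late.

I move on to the products. Where does each step end? The reaction energy in electronic energy between the reactant and the product, each at its lowest located minimum at ωB97M-V/def2-TZVP//B3LYP-D3(BJ)/def2-SVP in the gas phase for the propanoyl member, -12.9 kcal/mol, is higher than that for the acetoxy member, -25.0 kcal/mol.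

One comparison of the barriers remains, and I take it now. The barrier in electronic energy above the reactant at its lowest located minimum at B3LYP-D3(BJ)/def2-SVP in the gas phase for the acetoxy member, 23.7 kcal/mol, is higher than that for the propanoyl member, 19.7 kcal/mol.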